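`C[S:5][O:2][C@@H:8](c1ccoc1)[C:1]#[CH:7]`

The ring of atoms in which the bonds change has five members at the saddle point, S5, O2, C8, C1 and C7, and it is read from the reaction as drawn: `C[S:5][O:2][C@@H:8](c1ccoc1)[C:1]#[CH:7]>>C[S@@:5]([CH:7]=[C:1]=[CH:8]c1ccoc1)=[O:2]`. The step drawn here, read from left to right, is a [2,3]-sigmatropic rearrangement of a propargylic sulfenate to an allenyl sulfoxide.

In the reactant, `[CH:7]#[C:1][C@@H:8]([O:2][S:5]C)c1ccoc1`, S5 carries a methyl group and is joined by a single bond to O2, and O2 is joined by a single bond to C8. C8 is a stereocentre. It bears one hydrogen, a furan ring attached through a ring carbon that is not adjacent to the ring oxygen, and C1, one carbon of the alkyne. C7, the other alkyne carbon, bears one hydrogen and is joined to C1 by a triple bond. S5 and C7 share no bond in the reactant; the chain of O2, C8 and C1 links them.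

One bond forms and one breaks. C7-S5 forms, a new bond between sulfur and the terminal alkyne carbon. C8-O2 breaks, which parts the oxygen from the carbon that bears the furan ring. The three remaining bonds change their order: C1-C8 rises to a double bond, O2-S5 rises to a double bond, and C7-C1 drops from a triple to a double bond. The methyl group and the furan ring stand outside the five reacting atoms and keep their places on S5 and C8.

The product, `C[S@:5](=[O:2])[CH:7]=[C:1]=[CH:8]c1ccoc1`, holds a new allene unit of three carbons joined by two double bonds. Its sulfur now bears the methyl group, a doubly bonded oxygen and C7, and it is drawn as a stereocentre, while the drawing assigns no configuration to the allene unit.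

Counted from the reactant at its lowest located minimum; in this class one molecule passes through the saddle point; all at B3LYP-D3(BJ)/def2-SVP in the gas phase, the geometries and harmonic frequencies too. Vibrations keep half a quantum each even at absolute zero: the zero-point energy; its change on the way to the saddle point goes into the barrier. The barrier goes from 17.9 kcal/mol in electronic energy to 16.5 kcal/mol with zero-point energy: by -1.4 kcal/mol. Over 66 counted reactions of the class: a median of -1.5 kcal/mol, -1.8 kcal/mol to -1.3 kcal/mol for four in five. Among these reactions a correction of -1.5 kcal/mol brought the electronic barrier to the one with zero-point energy, within a margin of 0.3 kcal/mol, in at least four cases in five. Here: 16.4 kcal/mol with the median correction, 16.5 kcal/mol by the calculation: 0.1 kcal/mol apart, inside the margin.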